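Bonds to make in `c1ccc([C:8]#[N+:7][CH2-:4])cc1.C[C:6]#[C:3]c1ncco1>>C[C:6]1=[C:3](c2ncco2)[CH2:4][N:7]=[C:8]1c1ccccc1`: C8-C6 and C4-C3 form, each joining an end of one partner to a carbon of the other, and no bond breaks outright. Now the partners, so I can find these atoms again later. One is a chain of three atoms in a row, C8, N7 and C4. C8 carries a phenyl ring and a triple bond to N7. N7 has the formal plus charge. C4 is a methylene end with the formal minus charge. The other partner is an alkyne with C6 and C3 as its triple-bonded carbons. C6 carries a methyl group. C3 carries an oxazole ring, attached through the ring carbon that sits between the ring oxygen and the ring nitrogen. C6-C3 drops to a double bond. The carbon-nitrogen triple bond of the chain is drawn double in the product, and both formal charges are gone. What's new in the product is a five-membered ring with one nitrogen in it. C4 is now the ring methylene between N7 and C3, and C8 now bears C6 in place of its triple bond.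

For this reaction's class there is a card (a summary in numbers, counted over reactions of one class), made from 30 reactions that we computed ourselves; as drawn, each is a 1,3-dipolar cycloaddition of a nitrile ylide to an alkyne; all of them pair a nitrile ylide with a disubstituted alkyne. At ωB97M-V/def2-TZVP//B3LYP-D3(BJ)/def2-SVP in the gas phase, all energies are electronic; a barrier counts from the complex of the two partners. On the card the middle eight tenths of the barriers run from 10.8 kcal/mol to 16.2 kcal/mol, around a median of 13.1 kcal/mol. For a member left out, the estimate by the others' median lies 1.7 kcal/mol from its calculated barrier on the mean; it comes within two kcal/mol for 70% of the members. Estimated from the other members alone, this reaction's barrier is 13.2 kcal/mol. The barrier that the calculation finds for this reaction is 12.4 kcal/mol. Among the card's barriers this one lies inside the span that holds eight of ten. The estimate is 0.8 kcal/mol too high; this miss is smaller than the card's mean error, 1.7 kcal/mol. At the saddle point, eight of ten of the card's reactions show C8-C6 at 2.33 Å to 2.51 Å; estimate 2.45 Å, calculation 2.51 Å; eight of ten of the card's reactions show C4-C3 at 2.42 Å to 2.63 Å; estimate 2.54 Å, calculation 2.48 Å. The estimate makes C4-C3 the longer of the two forming bonds; in the calculation they are equally long to within 0.03 Å.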